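`[CH:6]#[N+:4][NH-:2].C[C:9](C=O)=[CH2:5]`

Two bonds have to be made: C6-C5 forms and N2-C9 forms. Nothing in the drawn structures has to break. The partners are `[CH:6]#[N+:4][NH-:2]`, a chain of three heavy atoms with C6 at one end and N2 at the other, and `C[C:9](C=O)=[CH2:5]`, whose alkene carbons are C5 and C9. C5 is the methylene end; C9 carries a methyl group and an aldehyde group.

What becomes of the multiple bonds? C6-N4, drawn triple in the chain, drops to a double bond. C5-C9, drawn double in the alkene, drops to a single bond. The product is `C[C@@:9]1(C=O)[NH:2][N:4]=[CH:6][CH2:5]1`, in which N2 keeps its hydrogen and C9 has become a carbon with four different neighbours.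

What does the saddle point look like? There the reacting atoms C6, N4, N2, C9 and C5 form a ring of five atoms, and the aldehyde's carbonyl group is s-trans to the reacting C5-C9 double bond. The saddle point and the minima on both sides of it were optimised at B3LYP-D3(BJ)/def2-SVP; every other level named below is a single point on those geometries.

How high is the barrier at the geometry's own level, what do the other levels give for it, and by how much does each differ? A convention comes before any energy: the level is B3LYP-D3(BJ)/def2-SVP in the gas phase and the energies are given in electronic energy, unless something else is named; a barrier is counted from the separated molecules. The optimisation level itself yields a barrier of 0.7 kcal/mol in electronic energy above the separated molecules at B3LYP-D3(BJ)/def2-SVP in the gas phase.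

What do the two levels built on the second functional give? With the same basis set as the geometry, the single points yield a barrier of 0.1 kcal/mol in electronic energy above the separated molecules at PBE0-D3(BJ)/def2-SVP//B3LYP-D3(BJ)/def2-SVP in the gas phase. On the other basis set the result is a barrier of 1.9 kcal/mol in electronic energy above the separated molecules at PBE0-D3(BJ)/def2-TZVP//B3LYP-D3(BJ)/def2-SVP in the gas phase.

And the three remaining levels? One single-point series has a barrier of 3.6 kcal/mol in electronic energy above the separated molecules at ωB97X-D/def2-SVP//B3LYP-D3(BJ)/def2-SVP in the gas phase. Another has a barrier of 4.8 kcal/mol in electronic energy above the separated molecules at ωB97M-V/def2-TZVP//B3LYP-D3(BJ)/def2-SVP in the gas phase. The sixth level comes out with a barrier of 5.6 kcal/mol in electronic energy above the separated molecules at M06-2X/def2-TZVP//B3LYP-D3(BJ)/def2-SVP in the gas phase.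

Where does the product lie? The energy of the ring against the two separate partners is, for the optimisation level, a reaction energy in electronic energy between the separate, relaxed molecules of the two sides at B3LYP-D3(BJ)/def2-SVP in the gas phase that comes to -59.3 kcal/mol. For the sixth level the calculation finds a reaction energy in electronic energy between the separate, relaxed molecules of the two sides at M06-2X/def2-TZVP//B3LYP-D3(BJ)/def2-SVP in the gas phase that comes to -62.1 kcal/mol.

Now the shifts against the geometry's own level, in the same order. In electronic energy in the gas phase, the change from B3LYP-D3(BJ)/def2-SVP to PBE0-D3(BJ)/def2-SVP//B3LYP-D3(BJ)/def2-SVP moves the barrier, counted from the separated molecules, by 0.6 kcal/mol, which counts as about the same. In electronic energy in the gas phase, the change from B3LYP-D3(BJ)/def2-SVP to PBE0-D3(BJ)/def2-TZVP//B3LYP-D3(BJ)/def2-SVP raises the barrier, counted from the separated molecules, by 1.3 kcal/mol. In electronic energy in the gas phase, the change from B3LYP-D3(BJ)/def2-SVP to ωB97X-D/def2-SVP//B3LYP-D3(BJ)/def2-SVP raises the barrier, counted from the separated molecules, by 3.0 kcal/mol. In electronic energy in the gas phase, the change from B3LYP-D3(BJ)/def2-SVP to ωB97M-V/def2-TZVP//B3LYP-D3(BJ)/def2-SVP raises the barrier, counted from the separated molecules, by 4.1 kcal/mol. In electronic energy in the gas phase, the change from B3LYP-D3(BJ)/def2-SVP to M06-2X/def2-TZVP//B3LYP-D3(BJ)/def2-SVP raises the barrier, counted from the separated molecules, by 4.9 kcal/mol.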